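What did the forecaster have in front of it? Only the drawn structures, the list of bonds that change, the method and the question. No energy, no distance, no bond order. I start from the same place.

The reactant is `N[c:5]1[n:2][cH:9][nH][c:4]1N`. It is a five-membered ring with an amino group on C5 and another on C4. The product is `N[C:5]1=[N:2][CH:9]2N[C:4]12N`. One bond forms, C4-C9, across the ring. Nothing breaks and nothing leaves. C4 and C9 both sit next to the ring nitrogen that carries hydrogen, so the new bond closes a three-membered ring with that nitrogen. On the other side it closes a four-membered ring through C5 and N2. In the drawn product C5 and N2 share a double bond.

Now the forecaster's line of thought. The forecaster reasoned that the flat ring would have to give up its cyclic delocalisation. It reasoned that the two small fused rings of the product would be costly as well. In the forecaster's view the amino groups could not make up for either cost. The product should therefore lie high above the reactant, the forecaster concluded. From that, it expected a late transition state, one that would already look like the product. The forecaster pictured C4 and C9 as already drawn well in toward a single bond at the saddle point. For the barrier, the forecaster thought of other ring foldings of this type and guessed a value from their usual range.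

I turn to the calculation, geometry before energy. I ask how close C4 and C9 have come at the top. The optimised saddle point has a C4-C9 distance of 1.93 Å at the transition state, and along the path this ends in a C4-C9 distance of 1.49 Å at the product end of the path. On that distance, the blind forecast of 1.90 Å for C4-C9 at the transition state was 0.03 Å too short, which counts as a hit. The saddle point carries a single imaginary frequency of 805i cm-1, and the path runs in one stage.

Distance is one measure. Bonding is another, and I need a convention for it: bond orders are Wiberg bond orders in the IAO basis and charges are IAO charges, at B3LYP-D3(BJ)/def2-SVP. The new contact shows a C4-C9 bond order of 0.26 at the transition state. Around the four-membered side I find a C4-C5 bond order of 1.23, a C5-N2 bond order of 1.16 and a C9-N2 bond order of 1.29. As a share of the whole change, C4-C9 has made 17% of its change in bond order. Where the saddle point sits on the path is then settled: the blind forecast that the transition state would be late does not hold: this is an early transition state.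

I check the charges on the two carbons that join. C4 goes from a charge of 0.04 e on C4 at the reactant end of the path to a charge of -0.07 e on C4 at the transition state. C9 goes from a charge of 0.04 e on C9 at the reactant end of the path to a charge of 0.28 e on C9 at the transition state.

Last, the energies. The convention comes before any value: unless something else is named, an energy here is an electronic energy at ωB97M-V/def2-TZVP on geometries from B3LYP-D3(BJ)/def2-SVP in the gas phase, and a barrier is counted from the minimum at the reactant end of the path. For the product against the reactant, the calculation yields a reaction energy of 58.3 kcal/mol in electronic energy between the minima at the two ends of the path at ωB97M-V/def2-TZVP//B3LYP-D3(BJ)/def2-SVP in the gas phase. How high is the top? The climb comes out as a barrier in electronic energy above the minimum at the reactant end of the path at ωB97M-V/def2-TZVP//B3LYP-D3(BJ)/def2-SVP in the gas phase that comes to 85.9 kcal/mol. Against this height, the blind forecast of 62.0 kcal/mol for the barrier in electronic energy above the minimum at the reactant end of the path at ωB97M-V/def2-TZVP//B3LYP-D3(BJ)/def2-SVP in the gas phase was 23.9 kcal/mol too low.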